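`O=Cc1ccc([C:5]#[N+:6][S-:3])cc1.CO[CH:1]=[CH2:8]`

Two bonds have to be made, C5-C1 and S3-C8, and the drawing marks none for breaking: `O=Cc1ccc([C:5]#[N+:6][S-:3])cc1.CO[CH:1]=[CH2:8]>>CO[C@H:1]1[C:5](c2ccc(C=O)cc2)=[N:6][S:3][CH2:8]1`. The step drawn here, read from left to right, is a 1,3-dipolar cycloaddition of a nitrile sulfide to an alkene. Take the left side atom by atom and trust only what is drawn. In `O=Cc1ccc([C:5]#[N+:6][S-:3])cc1` the chain runs C5, N6, S3: C5 is joined to N6 by a triple bond and also to a benzene ring, and S3 is bonded to N6 alone. That ring carries an aldehyde group para to C5. In `[CH2:8]=[CH:1]OC` C1 and C8 share a double bond; C1 bears a methoxy group and one hydrogen, and C8 is a methylene end. Each new bond joins an atom of one molecule to an atom of the other. The drawing also fixes which end goes where: C1, the carbon with the methoxy group, goes to C5, and C8 goes to S3.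

Now the right side, `CO[C@@H:1]1[CH2:8][S:3][N:6]=[C:5]1c1ccc(C=O)cc1`. C1-C8 drops to a single bond. C5-N6 is drawn double there. The aldehyde group and the methoxy group stand as drawn on the left. The product holds a five-membered ring with one sulfur and one nitrogen in it. That ring runs C1, C5, N6, S3, C8 and back to C1.

Any energy needs its terms stated: energies are given in electronic energy at B3LYP-D3(BJ)/def2-SVP in the gas phase, unless something else is named, and a barrier is counted from the complex of the two partners. Bond orders need the same care: the charges are IAO charges and the bond orders are of Wiberg's kind, in the IAO basis.

Take C5 and C1 on one side, S3 and C8 on the other: how far apart do they stand near the start of the stretch in which the bonds change, and what does that point cost? At 1% of the stretch of the path in which the bonds change the electronic energy at B3LYP-D3(BJ)/def2-SVP in the gas phase is 8.4 kcal/mol above the complex of the two partners, with C5-C1 at 2.62 Å (bond order 0.05), S3-C8 at 2.96 Å (0.05). Where on this stretch does the transition state lie? The transition state comes at 38% of the stretch of the path in which the bonds change. How high is that saddle point? The climb comes out as a 16.2 kcal/mol barrier in electronic energy above the complex of the two partners at B3LYP-D3(BJ)/def2-SVP in the gas phase. Beside it stands an 18.9 kcal/mol barrier in electronic energy above the complex of the two partners at ωB97M-V/def2-TZVP//B3LYP-D3(BJ)/def2-SVP in the gas phase. Early or late, then? Judged by how far the bond changes have come, the transition state is early. Along the path the bonds change in one stage.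

Back to C5-C1 and S3-C8: what lengths and bond orders do they have once the saddle point lies behind them? At 52% of the stretch of the path in which the bonds change the electronic energy at B3LYP-D3(BJ)/def2-SVP in the gas phase is 13.5 kcal/mol above the complex of the two partners, with C5-C1 at 2.03 Å (bond order 0.53), S3-C8 at 2.55 Å (0.49). The point at 52% of that stretch is not the path's end: its energy stands 45.5 kcal/mol above the minimum at the product end of the path. The step as a whole carries a reaction energy in electronic energy between the minima at the two ends of the path at B3LYP-D3(BJ)/def2-SVP in the gas phase that comes to -32.0 kcal/mol. On the same geometries the more reliable ωB97M-V/def2-TZVP gives this step a reaction energy of -42.4 kcal/mol.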